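Question: for the rearrangement `CC[CH:7]([C:6]#[N:2])[CH2:9][CH3:3]>>CC[CH:7]=[C:6]=[N:2][CH2:3][CH3:9]`, what does a forecast from the structures alone say about the barrier, the two bonds to H3 and the position of the transition state, and what does the calculation give?

The forecaster thought of the step as a cyclic hydrogen shift joined to the cleavage of one sigma bond and the making of another. It reasoned that a carbon-carbon single bond would have to break, and mistakenly saw nothing to stabilise the fragments, though the cyano group would stabilise a radical or anion at C7. The forecaster judged the nitrile nitrogen to be a poor nucleophile toward a saturated carbon. It reasoned that the hydrogen would have to change places between two carbons that are themselves giving up their old partners, so that the cyclic array should be awkward. The forecaster concluded that the barrier should be very large. For the hydrogen, the forecaster pictured the old bond to C3 as well stretched and expected the new bond to C9 to be fairly well formed. The forecaster thought the product to be less stable than the nitrile, and it inferred that the transition state should be late.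

Now the structures as drawn. The reactant is `CC[CH:7]([C:6]#[N:2])[CH2:9][CH3:3]` and the product is `CC[CH:7]=[C:6]=[N:2][CH2:3][CH3:9]`. In the reactant C7 carries the cyano group and the ethyl group made of C9 and C3. Four bonds are made or lost: C7-C9 breaks, C3-H3 breaks, C3-N2 forms and C9-H3 forms. In the product the ethyl group sits on N2 and is bound to it through C3. The reacting atoms C7, C6, N2, C3, H3 and C9 form a ring of six atoms at the transition state.

The saddle point and the energies at B97-D3/def2-mSVP are those of the data set of Grambow, Pattanaik and Green: electronic energies in the gas phase, each side as the set optimised it. The set checked that the motion of the imaginary mode fits the bonds that change and reports no path followed down from the saddle point. Bond orders (Wiberg, IAO basis) and IAO charges are ours, at B3LYP-D3(BJ)/def2-SVP on the set's geometries, as is any energy named at that level.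

The geometry of the saddle point comes next. The calculation gives C9-H3 at 1.31 Å and C3-N2 at 2.27 Å and C3-H3 at 1.38 Å and C7-C9 at 2.44 Å at the transition state. For scale, the two bonds that break are found with C3-H3 at 1.10 Å in the reactant and C7-C9 at 1.55 Å. The two bonds that form are found with C9-H3 at 1.10 Å in the product and C3-N2 at 1.47 Å. The saddle point carries a single imaginary frequency of 1223i cm-1.

How far has each bond changed in this one picture? On the two bonds to H3: C9-H3 has made 51% of its change in bond order at the transition state, and C3-H3 has made 57% of its change in bond order. On the two bonds of the heavy atoms: C7-C9 has made 72% of its change in bond order, and C3-N2 has made 26% of its change in bond order. Among the forming bonds, C9-H3 is further along than C3-N2 at the transition state. The two bonds of the cyano unit that stay in place are found with a bond order of 2.49 for C6-N2 at the transition state and a bond order of 1.41 for C7-C6. For the whole ring, on average the four forming and breaking bonds stand at 51% of their change in bond order.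

The charges show where electron density sits. The calculation gives C7 with a charge of -0.12 e in the reactant and N2 with a charge of -0.24 e. At the saddle point it gives C7 with a charge of -0.30 e at the transition state and N2 with a charge of -0.34 e.

How high is the saddle point? The calculation gives a barrier of 91.6 kcal/mol above the reactant. For the step as a whole it gives a reaction energy that comes to 25.1 kcal/mol. The way back has a reverse barrier of 66.6 kcal/mol above the product.

The verdicts come item by item. On the height: the blind forecast of 90.0 kcal/mol for the barrier came out 1.6 kcal/mol too low, which counts as a hit. On the new bond to H3: the blind forecast of 1.32 Å for C9-H3 at the transition state came out 0.01 Å too long, which counts as a hit. On the old bond to H3: the forecast of 1.40 Å for C3-H3 came out 0.02 Å too long, which counts as a hit. On the position: the blind forecast that the transition state would be late does not hold: this is a central transition state.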